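`O=[C:5]=[CH:8]Br.FC(F)[CH:2]=[O:9]>>O=[C:5]1[C@H:8](Br)[C@@H:2](C(F)F)[O:9]1`

`O=[C:5]=[CH:8]Br.COc1ccccc1[CH:2]=[O:9]>>COc1ccccc1[C@@H:2]1[C@@H:8](Br)[C:5](=O)[O:9]1`

The two reactions drawn here belong to one class: read from left to right, each is a [2+2] cycloaddition of a ketene with a carbonyl compound to a beta-lactone.

The single change between the two structures is the group on C2. The difluoromethyl member has there a carbon bearing two fluorine atoms and one hydrogen; the 2-methoxyphenyl member has a benzene ring with a methoxy group on the ring carbon adjacent to the one bonded to C2. Either group is attached directly to C2, an atom that gains a bond in the reaction. The ketene in both members is bromoketene: C5 is its central carbon, double-bonded to an oxygen and to C8, and C8 bears the bromine and one hydrogen. Its partner in either member is an aldehyde, with C2 and O9 as its carbonyl group. Two bonds form: C8-C2 joins the terminal ketene carbon to the aldehyde carbon, and C5-O9 joins the central ketene carbon to the aldehyde oxygen. No bond breaks. C8-C5 drops to a single bond, and C2-O9 drops to a single bond. Each product is a beta-lactone with a four-membered ring. That ring consists of C5, C8, C2 and O9; C5 retains its oxygen as the lactone carbonyl, C8 carries the bromine, and C2 carries the group that differs. Both products are drawn with a defined configuration at C8 and C2.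

The barriers are given in electronic energy, all of them at B3LYP-D3(BJ)/def2-SVP; no structure is optimised anew in the solvent model: the geometries are the gas-phase ones; gaps of 1.0 kcal/mol or less are left uncalled; either member's barrier starts from the separated molecules.

In the gas phase one finds a barrier of 13.2 kcal/mol for the difluoromethyl member and of 8.0 kcal/mol for the 2-methoxyphenyl member; between the two lies a gap of 5.2 kcal/mol, the 2-methoxyphenyl member being the lower.

In a conductor-like polarizable continuum model of acetonitrile, the difluoromethyl member has a barrier of 13.7 kcal/mol and the 2-methoxyphenyl member one of 4.8 kcal/mol: the two lie 8.9 kcal/mol apart, and the 2-methoxyphenyl member has the lower barrier.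

Going from the gas phase to the conductor-like model of acetonitrile, the barrier of the difluoromethyl member moves by +0.5 kcal/mol, that of the 2-methoxyphenyl member by -3.2 kcal/mol; the gap, the 2-methoxyphenyl member's barrier less the difluoromethyl member's, goes from -5.2 kcal/mol to -8.9 kcal/mol: a move of 3.7 kcal/mol.

For the 455 pairs counted in this class, which 355 reactions make up, a single barrier moves by a median of 0.9 kcal/mol, the gap of a pair by a median of 0.7 kcal/mol, signs left aside; eight of ten gaps stay within 1.5 kcal/mol; of the 332 pairs whose gap is called in the gas phase, the order in the conductor-like model of acetonitrile is the same in 306, the reverse in 5 and too close to call in 21; this pair is one of those counted.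

If a further pair of this class is in question, the gap in the conductor-like model of acetonitrile is usually found within 1.5 kcal/mol of the gap in the gas phase; a barrier by itself moves by 0.9 kcal/mol in the median, more than a gap (0.7 kcal/mol) but less than twice as far; the 1.5 kcal/mol comes from the spread of the gaps' moves and says nothing of the error of the continuum model.

With 3.7 kcal/mol, the move of this pair's gap lies beyond the allowance of 1.5 kcal/mol; the order of the two holds, with the 2-methoxyphenyl member the lower in the gas phase as in the conductor-like model of acetonitrile.

How often such an estimate holds was counted on some computed cases of the class; for further cases it may hold less often.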